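On the nitrogen of this amide sit an acetyl group, a tert-butyl group and one hydrogen: `C[C:2](=[O:1])[NH:5][C:6](C)(C)C>>[H]/[N:5]=[C:2](\C)[O:1][C:6](C)(C)C`. The bonds that change in this step: a carbon-oxygen bond forms, a carbon-nitrogen bond breaks, a carbon-nitrogen single bond becomes a double bond and a carbon-oxygen double bond becomes a single bond; the members of its class, steps that start from one molecule, drawn from two public data sets and recomputed here, share this pattern. Membership goes by the changing bonds and by which of them share an atom, not by what else the molecule bears; the largest member has 10 non-hydrogen atoms. The reactant is a secondary amide. C2 is the carbonyl carbon: it carries a methyl group, the double bond to O1 and the single bond to N5. N5 carries its one hydrogen and C6. C6 is the quaternary carbon of the tert-butyl group, with three methyl groups on it. O1 and C6 are linked through C2 and N5 in the reactant, three bonds apart. The step carries C6 from nitrogen to oxygen within the one molecule: the C6-N5 bond breaks and the C6-O1 bond forms. N5-C2 rises to a double bond and C2-O1 drops to a single bond. At the saddle point, C6, N5, C2 and O1 form a ring of four atoms. The product is an imidate, with the tert-butyl group now on O1 and with N5 now bearing C2 and its hydrogen. The geometries come from B3LYP-D3(BJ)/def2-SVP; the barriers, electronic energies in the gas phase, count from the minimum at the reactant end of the path. Between B3LYP/def2-SVP and B3LYP-D3(BJ)/def2-SVP this step's barrier moves by -0.1 kcal/mol: from 69.7 kcal/mol to 69.6 kcal/mol. In its class, 122 steps computed alike, the same change comes to +0.3 kcal/mol in the median and to between -0.5 kcal/mol and +1.0 kcal/mol in eight of ten: this step lies inside that span. In the median the class hardly moves, by +0.3 kcal/mol: what matters is the allowance; take the barrier at B3LYP/def2-SVP of a next step computed alike and add the median of its class; the barrier at B3LYP-D3(BJ)/def2-SVP should lie within 0.8 kcal/mol of that: the sum lay that near in eight of ten or more of the steps counted. If nothing is added, this step's barrier at B3LYP/def2-SVP is 0.1 kcal/mol off the one at B3LYP-D3(BJ)/def2-SVP; with the median added the sum reads 70.0 kcal/mol and misses by 0.4 kcal/mol: within the allowance; here the barrier at B3LYP/def2-SVP taken as it is lies nearer than the sum. This step is itself among the 122 steps counted.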